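`O=c1o[cH:7][cH:5][cH:9][cH:2]1.C1CC1[CH:1]=[CH2:8]>>O=C1O[C@H:7]2[CH:5]=[CH:9][C@@H:2]1[CH2:8][C@H:1]2C1CC1`

`O=c1o[cH:7][cH:5][cH:9][cH:2]1.c1cc([CH:1]=[CH2:8])ccn1>>O=C1O[C@H:7]2[CH:5]=[CH:9][C@@H:2]1[CH2:8][C@H:1]2c1ccncc1`

As drawn, from left to right, either reaction is a Diels-Alder reaction of a 2-pyrone with an alkene.

Common to the cyclopropyl member and the 4-pyridyl member is the pyrone, a six-membered ring of five carbons and one oxygen. The ring oxygen is bonded on one side to C7 and on the other to a carbonyl carbon, and that carbonyl carbon is bonded to C2. The diene unit runs from C7 through C5 and C9 to C2. Each alkene has a double bond between C1 and C8, where C8 is a methylene end and C1 carries one hydrogen and the group.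

As drawn, no bond breaks in either reaction. C2-C8 forms, and C7-C1 forms. C5-C7 drops to a single bond, C2-C9 drops to a single bond, and C8-C1 drops to a single bond. C9-C5 rises to a double bond.

The one group that is changed stands directly on C1, an atom that gains a bond. In the cyclopropyl member it is a three-membered carbon ring, joined through one of its ring carbons. In the 4-pyridyl member it is a six-membered ring of five carbons and one nitrogen, joined through the ring carbon opposite that nitrogen.

Each product is a bicyclic lactone with C7 and C2 as bridgeheads. Three bridges of two atoms each link them: the ring oxygen with the carbonyl carbon, C5 with C9, and C1 with C8.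

The energies at both levels rest on the geometries optimised at B3LYP-D3(BJ)/def2-SVP; electronic energy and the gas phase hold for every barrier here; a gap is called only where it is larger than 1.0 kcal/mol; a barrier means, for both members, the height above the separated molecules.

For the cyclopropyl member the barrier at B3LYP/def2-SVP is 27.6 kcal/mol, for the 4-pyridyl member it is 26.1 kcal/mol: the 4-pyridyl member has the lower one, by 1.5 kcal/mol.

At B3LYP-D3(BJ)/def2-SVP the calculation gives 17.6 kcal/mol for the cyclopropyl member and 14.9 kcal/mol for the 4-pyridyl member: the two lie 2.7 kcal/mol apart, and the 4-pyridyl member has the lower barrier.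

From B3LYP/def2-SVP to B3LYP-D3(BJ)/def2-SVP the cyclopropyl member's barrier moves by -10.0 kcal/mol and the 4-pyridyl member's by -11.2 kcal/mol; the 4-pyridyl member's barrier less the cyclopropyl member's makes a gap of -1.5 kcal/mol before the change and of -2.7 kcal/mol after, a move of 1.2 kcal/mol.

With 178 pairs of 125 reactions of this class counted, a barrier's move has a median size of 11.0 kcal/mol, a gap's move one of 0.8 kcal/mol, and eight of ten gaps move by no more than 1.4 kcal/mol; the order that is called at B3LYP/def2-SVP, in 122 pairs, stands at B3LYP-D3(BJ)/def2-SVP in 107, is turned round in 1 and is too close to call in 14; the count holds this pair too.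

When a further pair of the class is taken up, the gap at B3LYP/def2-SVP stands for the gap at B3LYP-D3(BJ)/def2-SVP, give or take 1.4 kcal/mol in eight cases of ten; against a gap's 0.8 kcal/mol, a barrier's own median move is 11.0 kcal/mol: twice as much or more; none of these numbers says how accurate either level is.

For this pair the gap's move is 1.2 kcal/mol: within the 1.4 kcal/mol of eight in ten; the 4-pyridyl member has the lower barrier at B3LYP/def2-SVP and at B3LYP-D3(BJ)/def2-SVP alike: the order holds.

How often such an estimate holds was counted on some computed cases of the class; for further cases it may hold less often.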